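Notes for later, groups on the reacting atoms straight from the drawing of the step: `C[C:6]#[N+:7][O-:3].C[C:2](F)=[CH2:8]>>C[C:6]1=[N:7][O:3][CH2:8][C@@:2]1(C)F`. In the left-hand molecule, C6 carries a methyl group and is triple-bonded to N7, and N7 carries O3. That is the whole molecule: a chain of three heavy atoms, C6, N7 and O3, with one methyl group at its carbon end, a formal plus on N7 and a formal minus on O3. The other molecule is a small alkene with two different ends. C2 carries a methyl group and a fluorine, and C8 is a methylene end with its two hydrogens and nothing else. So both substituents of the alkene stand on one carbon, and the oxygen end of the chain has no substituent at all.

The step drawn here, read from left to right, is a 1,3-dipolar cycloaddition of a nitrile oxide to an alkene.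

Now the account, atom by atom. Two bonds form. C6-C2 is a new bond from the carbon end of the chain to the alkene carbon with the methyl group and the fluorine. O3-C8 is a new bond from the oxygen end of the chain to the methylene end. That pairing is read directly off the labels in the product, and it is worth getting right when I come back to this: carbon goes to carbon at the substituted end, oxygen goes to the methylene end.

In the same step C2-C8 drops to a single bond, and C6-N7 goes from triple as drawn to double as drawn. No pair of atoms bonded on the left comes apart on the right. The product has no formal charge on N7 or on O3.

Going round the product: C6, N7, O3, C8, C2 and back to C6, a ring of five atoms. C6 keeps its methyl group and sits in the double bond to N7. C2 now holds its methyl group, its fluorine and the two ring neighbours C6 and C8, four different groups, and it is drawn with one definite configuration. C8 is still a methylene, now between O3 and C2.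

At the saddle point, the reacting atoms C6, N7, O3, C8 and C2 form a ring of five atoms.

A bond's progress is the share made of its change in Wiberg bond order from end to end of the path; the energies, electronic, in the gas phase, at B3LYP-D3(BJ)/def2-SVP, count from the complex of the two partners. The barrier comes to 21.4 kcal/mol, the reaction energy to -33.1 kcal/mol. The saddle point has C6-C2 at 2.16 Å (bond order 0.31) and O3-C8 at 2.27 Å (bond order 0.26). There the two forming bonds have come 30% of their way on the mean; in its class, 1,461 steps computed alike, the median is 26% and eight of ten lie between 21% and 31%: this step lies at the upper edge of that span, within a point of its end. Of these steps the half with a reaction energy of -34.6 kcal/mol or under has its saddle points at a median of 24%, the other half at 29%: in this class the bonds have come less far at the saddle points of the more downhill steps; this step is of the less downhill half. From class to class: of the 87 classes computed alike, the third whose median reaction energies are the most downhill (-107.9 kcal/mol to -31.5 kcal/mol) has its classes' saddle points at a median of 27%, the middle third 39%, the third at the uphill end (-9.5 kcal/mol to +39.7 kcal/mol) 51%; this step's class, at -34.6 kcal/mol, is of the first third; for related steps textbooks know this direction, the more downhill the earlier the saddle point, as the Hammond postulate. In this step's class the bonds have come within 5 points of the class's median in eight of ten or more of the steps: so much to allow for on a next step of the class; less far the more downhill that next step is. For steps of this kind the more reliable ωB97M-V/def2-TZVP puts the reaction energy about 10 kcal/mol lower than B3LYP-D3(BJ)/def2-SVP does, which would make it about -43 kcal/mol for this step. At ωB97M-V/def2-TZVP the median reaction energy for this step's class would be about -45 kcal/mol in place of -34.6 kcal/mol.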